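In `O=C1CC[N+:5](=[CH2:6])[N-:2]1.C[C:1](CO)=[CH2:3]>>C[C@@:1]1(CO)[CH2:6][N:5]2CCC(=O)[N:2]2[CH2:3]1` I have to make C6-C1 and N2-C3. C6-C1 forms between the methylene carbon on N5 and C1, the alkene carbon with the methyl and hydroxymethyl groups. N2-C3 forms between the negatively charged nitrogen and the methylene end of the alkene. C6-N5 drops to a single bond. C1-C3 drops to a single bond. N5 starts with the formal plus charge and N2 with the formal minus charge. The product has neither. I count the new ring in the product: C1, C6, N5, N2 and C3, five atoms. It shares N2 and N5 with the old five-membered ring, where N2 still carries the carbonyl carbon.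

As drawn, from left to right, this step is a 1,3-dipolar cycloaddition of an azomethine imine to an alkene.

The saddle point of this step has the exo shape. It was optimised at B3LYP-D3(BJ)/def2-SVP, and so were the minima on both sides. Every other level here is a single point on those geometries. That leaves me three questions. How high is the barrier at the geometry's own level? What is the reaction energy there? What does each other level give for the same saddle point?

Unless something else is named, an energy here is an electronic energy at B3LYP-D3(BJ)/def2-SVP in the gas phase and a barrier is counted from the separated molecules.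

For the climb, the calculation gives a barrier of 6.3 kcal/mol above the separated molecules, in electronic energy at B3LYP-D3(BJ)/def2-SVP in the gas phase. For the whole step I note a -46.0 kcal/mol reaction energy between the separate, relaxed molecules of the two sides, in electronic energy at B3LYP-D3(BJ)/def2-SVP in the gas phase.

Those are my reference values. Now the other levels, one at a time. I begin with M06-2X/6-31G(d). I write down a barrier of 8.4 kcal/mol above the separated molecules, in electronic energy at M06-2X/6-31G(d)//B3LYP-D3(BJ)/def2-SVP in the gas phase. Beside it goes a -53.7 kcal/mol reaction energy between the separate, relaxed molecules of the two sides, in electronic energy at M06-2X/6-31G(d)//B3LYP-D3(BJ)/def2-SVP in the gas phase. Going from B3LYP-D3(BJ)/def2-SVP to M06-2X/6-31G(d)//B3LYP-D3(BJ)/def2-SVP, in electronic energy in the gas phase, raises the barrier, counted from the separated molecules, by 2.1 kcal/mol.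

Now I keep the functional and change the basis set, which brings me to M06-2X/6-311+G(d,p). This single point comes to a barrier of 10.5 kcal/mol above the separated molecules, in electronic energy at M06-2X/6-311+G(d,p)//B3LYP-D3(BJ)/def2-SVP in the gas phase. For the two sides I note a -48.6 kcal/mol reaction energy between the separate, relaxed molecules of the two sides, in electronic energy at M06-2X/6-311+G(d,p)//B3LYP-D3(BJ)/def2-SVP in the gas phase. Going from B3LYP-D3(BJ)/def2-SVP to M06-2X/6-311+G(d,p)//B3LYP-D3(BJ)/def2-SVP, in electronic energy in the gas phase, raises the barrier, counted from the separated molecules, by 4.2 kcal/mol.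

Next I turn to PBE0-D3(BJ)/def2-SVP. Here I write down a barrier of 4.9 kcal/mol above the separated molecules, in electronic energy at PBE0-D3(BJ)/def2-SVP//B3LYP-D3(BJ)/def2-SVP in the gas phase. Beside it stands a -54.7 kcal/mol reaction energy between the separate, relaxed molecules of the two sides, in electronic energy at PBE0-D3(BJ)/def2-SVP//B3LYP-D3(BJ)/def2-SVP in the gas phase. Going from B3LYP-D3(BJ)/def2-SVP to PBE0-D3(BJ)/def2-SVP//B3LYP-D3(BJ)/def2-SVP, in electronic energy in the gas phase, lowers the barrier, counted from the separated molecules, by 1.4 kcal/mol.

One level remains, ωB97X-D/def2-SVP. I note a barrier of 8.1 kcal/mol above the separated molecules, in electronic energy at ωB97X-D/def2-SVP//B3LYP-D3(BJ)/def2-SVP in the gas phase. With it goes a -55.0 kcal/mol reaction energy between the separate, relaxed molecules of the two sides, in electronic energy at ωB97X-D/def2-SVP//B3LYP-D3(BJ)/def2-SVP in the gas phase. Going from B3LYP-D3(BJ)/def2-SVP to ωB97X-D/def2-SVP//B3LYP-D3(BJ)/def2-SVP, in electronic energy in the gas phase, raises the barrier, counted from the separated molecules, by 1.8 kcal/mol.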